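`COC(=O)[C:4]1=[CH:7][CH:8]=[CH:6][CH2:9][S:1]1>>COC(=O)[C:4](/[CH:7]=[CH:8]\[CH:6]=[CH2:9])=[S:1]`

`Clc1cccc([C:4]2=[CH:7][CH:8]=[CH:6][CH2:9][S:1]2)c1>>Clc1cccc([C:4](/[CH:7]=[CH:8]\[CH:6]=[CH2:9])=[S:1])c1`

As drawn, from left to right, either reaction is a six-electron ring opening of a 2H-thiopyran, in which the bond from sulfur to the saturated ring carbon breaks, to an open-chain thiocarbonyl compound with a cis middle double bond.

The single change between the two structures is the group on C4: the methoxycarbonyl member carries a methoxycarbonyl group there, and the 3-chlorophenyl member carries a 3-chlorophenyl group. Nothing else differs. Each starting molecule has a six-membered ring made of S1, C4, C7, C8, C6 and C9, with C9 as the methylene carbon bonded to sulfur. In both reactions one bond breaks, S1-C9, and the ring opens; no bond forms between atoms that were apart. The bonds along the chain change their drawn order. S1-C4 rises to a double bond, as do C8-C7 and C9-C6. C7-C4 drops to a single bond, and so does C6-C8. The varied group stays attached to C4. C4 is bonded to S1, and S1 is an end of the breaking bond, so the group sits next to an atom of that bond. The products are open chains. C4 is now the thiocarbonyl carbon and still bears the varied group, while C9 is a terminal methylene carbon and C8-C7 is the cis middle double bond.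

For either member a barrier is the height above the reactant at its lowest located minimum; both kinds of energy are computed on one set of geometries, optimised at B3LYP-D3(BJ)/def2-SVP, with the harmonic frequencies from there; the level B3LYP-D3(BJ)/def2-SVP and the gas phase apply to every barrier here; a gap is called only where it is larger than 1.0 kcal/mol; 298.15 K and 1 atm, ideal gas, are the conditions of the free energies.

In electronic energy the calculation gives 28.5 kcal/mol for the methoxycarbonyl member and 26.6 kcal/mol for the 3-chlorophenyl member; the gap is 1.9 kcal/mol, and the lower barrier is the 3-chlorophenyl member's.

The barriers in free energy are 26.8 kcal/mol for the methoxycarbonyl member and 25.1 kcal/mol for the 3-chlorophenyl member; between the two lies a gap of 1.7 kcal/mol, the 3-chlorophenyl member being the lower.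

The methoxycarbonyl member's barrier moves by -1.7 kcal/mol from electronic energy to free energy, the 3-chlorophenyl member's by -1.5 kcal/mol; taken as the 3-chlorophenyl member's barrier less the methoxycarbonyl member's, the gap is -1.9 kcal/mol in electronic energy and -1.7 kcal/mol in free energy, a move of 0.2 kcal/mol.

For the 263 pairs counted in this class, which 242 reactions make up, the same change of the kind of energy moves a barrier by 1.6 kcal/mol in the median and a pair's gap by 0.2 kcal/mol, sizes without sign; eight of ten gaps move by 0.7 kcal/mol or less; counted over the 160 pairs whose gap is called in electronic energy: the same order in free energy in 150, the other order in none, too close to call in 10; the count takes in this pair too.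

For a further pair of this class, the gap in free energy is usually found within 0.7 kcal/mol of the gap in electronic energy; a barrier by itself moves by 1.6 kcal/mol in the median, at least twice as far as a gap (0.2 kcal/mol); how true the harmonic treatment is lies outside these numbers.

Worked on this pair: a move of 0.2 kcal/mol, within the allowance of 0.7 kcal/mol; and the order stands: the lower barrier is the 3-chlorophenyl member's in electronic energy and in free energy.

How often such an estimate holds was counted on some computed cases of the class; for further cases it may hold less often.

On the same geometries the more reliable ωB97M-V/def2-TZVP gives electronic barriers of 35.8 kcal/mol for the methoxycarbonyl member and 33.8 kcal/mol for the 3-chlorophenyl member.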